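Bonds to make and break, by label, from `[H]/N=[C:6](/C)[C@H:1](N)[CH2:8][O:5]C>>N[CH:1]=[CH2:8].[H]/N=[C:6](/C)[O:5]C`: C6-O5 to make, C1-C6 and C8-O5 to break. A class here gathers steps in which the same bonds change; in this step a carbon-oxygen bond forms, a carbon-carbon bond breaks, a carbon-oxygen bond breaks and a carbon-carbon single bond becomes a double bond; its fellow members are steps that start from one molecule, from two public data sets, recomputed here. The sorting looks at the changing bonds and at which of them share an atom, at nothing beyond in the molecule; the members hold up to 10 non-hydrogen atoms. The reactant is one open chain. C6 is an imine carbon: it bears a methyl group, a double bond to a nitrogen that holds one hydrogen, and a single bond to C1. C1 is a stereocentre as drawn, with one hydrogen, an amino group, C6 and C8 on it. C8 is a methylene carbon between C1 and O5, and O5 is an ether oxygen whose other substituent is a methyl group. Along the chain, O5 stands three bonds from C6, through C8 and C1. At the saddle point the reacting atoms C1, C6, O5 and C8 form a ring of four atoms. C1-C8 rises to a double bond, and the chain comes apart into two molecules. One is vinylamine, where C1 holds the amino group and one hydrogen and C8 is a methylene end. In the other, C6 bears O5 where it bore C1, and O5 links C6 to the methyl group. The geometries come from B3LYP-D3(BJ)/def2-SVP; the barriers, electronic energies in the gas phase, count from the minimum at the reactant end of the path. At B3LYP/def2-SVP this step's barrier is 74.4 kcal/mol, at B3LYP-D3(BJ)/def2-SVP 74.2 kcal/mol: a move by -0.2 kcal/mol. In its class, 343 steps computed alike, the same change comes to -0.1 kcal/mol in the median and to between -0.8 kcal/mol and +0.4 kcal/mol in eight of ten: this step lies inside that span. A small median move, -0.1 kcal/mol: the allowance is what to mind; for a next step of this class computed alike, add the class's median to its barrier at B3LYP/def2-SVP and allow 0.7 kcal/mol either way for the barrier at B3LYP-D3(BJ)/def2-SVP: the sum lay that near in eight of ten or more of the steps counted. Taken as it is, this step's barrier at B3LYP/def2-SVP misses the one at B3LYP-D3(BJ)/def2-SVP by 0.2 kcal/mol; with the median added it reads 74.3 kcal/mol and misses by 0.1 kcal/mol: within the allowance. This step is itself among the 343 steps counted.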